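How far does one ring bond have to stretch to reach the saddle point of this step? The step is drawn as `C[Si](C)(C)[C@H:6]1[C:9](C)=[C:8](C)[C:7]1=O>>C[Si](C)(C)/[CH:6]=[C:9](\C)[C:8](C)=[C:7]=O`. The step drawn here, read from left to right, is an electrocyclic ring opening of a cyclobutenone to a vinylketene.

The reactant holds a four-membered ring. C7 bears the carbonyl oxygen, C8 and C9 each bear a methyl group and share the ring double bond, and C6 bears a hydrogen and the trimethylsilyl group. One bond is drawn as breaking: C7-C6, the link between the carbonyl carbon and the silyl-bearing carbon. Reading across to the product, C9-C6 rises to a double bond, C8-C9 drops to a single bond and C7-C8 rises to a double bond in the ketene unit. Three questions stand open. How long is C7-C6 at the saddle point? Where do the other three bonds stand there? Does charge gather on either end of the breaking bond?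

The optimised structures place C7-C6 at 1.57 Å at the reactant end of the path and C7-C6 at 2.15 Å at the transition state. The saddle point has a single imaginary frequency of 530i cm-1. By bond order is meant the Wiberg bond order in the IAO basis, by charge the IAO charge, at B3LYP-D3(BJ)/def2-SVP. On that scale the saddle point carries a C7-C6 bond order of 0.40 at the transition state, and C7-C6 has covered 60% of the way to its product bond order. The neighbouring bonds stand at a C7-C8 bond order of 1.33, a C9-C6 bond order of 1.32 and a C8-C9 bond order of 1.35.

Turning to the two ends of the breaking bond, the calculation has C6 with a charge of -0.45 e at the reactant end of the path and C6 with a charge of -0.53 e at the transition state. The carbonyl end shows C7 with a charge of 0.38 e at the reactant end of the path and C7 with a charge of 0.39 e at the transition state.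

Where does this structure lie between reactant and product? The transition state is central, and the path runs in one stage.

How high is the passage, then? Read every energy as electronic energy at PBE0-D3(BJ)/def2-TZVP on geometries from B3LYP-D3(BJ)/def2-SVP in the gas phase unless the sentence names something else, and every barrier as measured from the minimum at the reactant end of the path. The climb comes to a 29.0 kcal/mol barrier above the minimum at the reactant end of the path, in electronic energy at PBE0-D3(BJ)/def2-TZVP//B3LYP-D3(BJ)/def2-SVP in the gas phase. Does the surrounding medium touch that figure? Going from the gas phase to the SMD (solvation model based on density) continuum model of acetonitrile at B3LYP-D3(BJ)/def2-SVP, in electronic energy, raises the barrier, counted from the reactant at its lowest located minimum, by 1.6 kcal/mol.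

Where does the step end? The vinylketene `CC(=C=O)/C(C)=C/[Si](C)(C)C` stands at the close of the path, with a 10.0 kcal/mol reaction energy between the minima at the two ends of the path, in electronic energy at PBE0-D3(BJ)/def2-TZVP//B3LYP-D3(BJ)/def2-SVP in the gas phase.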